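The bonds to make and break in `C/[CH:3]=[CH:9]/[CH-:1][N+:8]#[C:6]c1ccc(F)cc1>>C[C@H:3]1[CH:9]=[CH:1][N:8]=[C:6]1c1ccc(F)cc1`: C6-C3 forms, and that is the one new bond; nothing breaks outright. C1-C9 rises to a double bond, C9-C3 drops to a single bond and C6-N8 drops from a triple to a double bond. Formal charges on the left: minus on C1, plus on N8. The right side carries none. C3 holds the methyl group and is a drawn stereocentre in the product, and the fluorophenyl ring is bonded to C6 on both sides. The product is drawn with a five-membered ring.

The step drawn here, read from left to right, is a 1,5-electrocyclisation of a C-vinyl nitrile ylide.

Now the thing I keep mixing up: one saddle point, several numbers called the barrier, each correct for its own count. What do I ask each time? How high is the saddle point? Counted from which starting point? And what happens to the number when the geometries stay and the level of theory changes?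

For these notes, unless something else is named, barriers are counted from the reactant at its lowest located minimum and given in electronic energy, in the gas phase, at ωB97M-V/def2-TZVP//B3LYP-D3(BJ)/def2-SVP. This step has a 9.1 kcal/mol barrier above the reactant at its lowest located minimum, in electronic energy at ωB97M-V/def2-TZVP//B3LYP-D3(BJ)/def2-SVP in the gas phase.

Second starting point: the minimum at the reactant end of the path. It gets its own line here, and in these notes a quoted barrier always carries its zero. The same saddle point carries an 8.9 kcal/mol barrier above the minimum at the reactant end of the path, in electronic energy at ωB97M-V/def2-TZVP//B3LYP-D3(BJ)/def2-SVP in the gas phase.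

Next, the level of theory, with the saddle point and the zero held fixed. Keeping the structures of the saddle point and of the minima on both sides as B3LYP-D3(BJ)/def2-SVP gave them, the barrier in electronic energy above the reactant at its lowest located minimum in the gas phase is 12.0 kcal/mol at B3LYP-D3(BJ)/def2-SVP, 12.5 kcal/mol at M06-2X/def2-TZVP, 11.2 kcal/mol at ωB97X-D/def2-TZVP and 9.1 kcal/mol at ωB97M-V/def2-TZVP.

Each of the other levels can also be set against the level that produced the geometries. For the first pair, going from B3LYP-D3(BJ)/def2-SVP to M06-2X/def2-TZVP//B3LYP-D3(BJ)/def2-SVP, in electronic energy in the gas phase, moves the barrier, counted from the reactant at its lowest located minimum, by 0.5 kcal/mol: the two values count as about the same. For the second pair, going from B3LYP-D3(BJ)/def2-SVP to ωB97X-D/def2-TZVP//B3LYP-D3(BJ)/def2-SVP, in electronic energy in the gas phase, moves the barrier, counted from the reactant at its lowest located minimum, by 0.8 kcal/mol: the two values count as about the same.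

Last, where the step leads: the ring of `C[C@H]1C=CN=C1c1ccc(F)cc1`. The step has a reaction energy of -39.7 kcal/mol between the minima at the two ends of the path, in electronic energy at B3LYP-D3(BJ)/def2-SVP in the gas phase. It also has a reaction energy of -48.5 kcal/mol between the minima at the two ends of the path, in electronic energy at ωB97M-V/def2-TZVP//B3LYP-D3(BJ)/def2-SVP in the gas phase.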